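We look at what sits on the reacting atoms in `F/[CH:3]=[CH:6]/[CH:8]=[CH2:5].O=C1OCC[C:4]1=[CH2:1]>>O=C1OCC[C@:4]12[CH2:5][CH:8]=[CH:6][C@H:3](F)[CH2:1]2`. Fluorine sits on C3, at one end of the four-carbon chain, and C5 at the other end is a bare methylene. In the partner, C1 is a bare methylene as well, doubly bonded to C4. C4 is a ring carbon of a five-membered lactone, right next to the ester carbonyl. Two bonds form, C5-C4 and C3-C1. C8-C6 rises to a double bond, while C5-C8, C6-C3 and C4-C1 each drop to a single bond. C4 becomes a spiro carbon, shared by the lactone and a new six-membered ring.

The step drawn here, read from left to right, is a Diels-Alder reaction.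

The forecaster reasoned that conjugation with the ester carbonyl would activate the dienophile. It thought the fluorine would neither strongly activate nor deactivate the diene. The forecaster expected the spiro centre to raise the barrier somewhat because the dienophile would have to twist out of conjugation. The forecaster reasoned that trading pi bonds for sigma bonds would make the reaction energy negative. It expected the spiro junction and the lost conjugation of the exocyclic alkene to take some of that back.

Before any energy goes on the board, we fix the convention: the level is ωB97M-V/def2-TZVP//B3LYP-D3(BJ)/def2-SVP in the gas phase, the energies are given in electronic energy and a barrier is counted from the separated molecules, unless something else is named. This step's numbers are for its endo transition state, which lies above the exo one. For this saddle point the calculation arrives at a barrier that comes to 18.2 kcal/mol in electronic energy above the separated molecules at ωB97M-V/def2-TZVP//B3LYP-D3(BJ)/def2-SVP in the gas phase. The blind forecast of 21.0 kcal/mol for the barrier in electronic energy above the separated molecules at ωB97M-V/def2-TZVP//B3LYP-D3(BJ)/def2-SVP in the gas phase was 2.8 kcal/mol too high.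

Now we walk through the kinds of energy. Zero-point energy is the vibrational energy that a molecule keeps even at absolute zero. With that term we have a barrier that comes to 19.9 kcal/mol in electronic energy with zero-point energy above the separated molecules at ωB97M-V/def2-TZVP//B3LYP-D3(BJ)/def2-SVP in the gas phase. Turning to enthalpy, we write down a barrier that comes to 19.0 kcal/mol in enthalpy above the separated molecules at ωB97M-V/def2-TZVP//B3LYP-D3(BJ)/def2-SVP in the gas phase. Free energy brings us to a barrier that comes to 33.3 kcal/mol in free energy (harmonic, 1 atm) above the separated molecules at ωB97M-V/def2-TZVP//B3LYP-D3(BJ)/def2-SVP in the gas phase. Treating the low modes after Grimme, we reach a barrier that comes to 33.7 kcal/mol in free energy (low modes after Grimme, 1 atm) above the separated molecules at ωB97M-V/def2-TZVP//B3LYP-D3(BJ)/def2-SVP in the gas phase. Then comes the standard state, where the harmonic treatment gives a barrier that comes to 31.4 kcal/mol in free energy (harmonic, 1 M) above the separated molecules at ωB97M-V/def2-TZVP//B3LYP-D3(BJ)/def2-SVP in the gas phase. Its counterpart with the Grimme treatment is a barrier that comes to 31.8 kcal/mol in free energy (low modes after Grimme, 1 M) above the separated molecules at ωB97M-V/def2-TZVP//B3LYP-D3(BJ)/def2-SVP in the gas phase.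

Where does the step lead? The step has a -48.6 kcal/mol reaction energy in electronic energy between the separate, relaxed molecules of the two sides at ωB97M-V/def2-TZVP//B3LYP-D3(BJ)/def2-SVP in the gas phase. The blind forecast of -38.0 kcal/mol for the reaction energy in electronic energy between the separate, relaxed molecules of the two sides at ωB97M-V/def2-TZVP//B3LYP-D3(BJ)/def2-SVP in the gas phase was 10.6 kcal/mol too high. The path has a -46.0 kcal/mol reaction energy in electronic energy between the minima at the two ends of the path at ωB97M-V/def2-TZVP//B3LYP-D3(BJ)/def2-SVP in the gas phase. We also note a -41.9 kcal/mol reaction energy in electronic energy between the minima at the two ends of the path at B3LYP-D3(BJ)/def2-SVP in the gas phase.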